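The phenoxy member is `C[C:9]1=[C:11](Oc2ccccc2)[CH2:5][CH:3]=[CH:4][CH2:6]1>>C[c:9]1[c:11](Oc2ccccc2)[cH:5][cH:3][cH:4][cH:6]1.[H][H]`, and the isobutyl member is `CC(C)C[C:11]1=[C:9](C)[CH2:6][CH:4]=[CH:3][CH2:5]1>>CC(C)C[c:11]1[c:9](C)[cH:6][cH:4][cH:3][cH:5]1.[H][H]`. Taken from left to right as drawn, the one reaction is a loss of dihydrogen from a cyclohexa-1,4-diene to an arene and so is the other.

In both members the left-hand side is one molecule, a six-membered carbon ring bearing a methyl group, and the right-hand side is two molecules, a substituted arene and dihydrogen. The ring atoms carry the same labels in the two members. On the left, C5 and C6 are the two ring methylene carbons, and H5 on C5 and H6 on C6 are the hydrogens absent from the arene. The right-hand side has one bond that the left-hand side lacks, H5-H6, and two bonds are gone, H5-C5 and C6-H6. Within the ring, C5-C11, C5-C3, C9-C6 and C6-C4 are drawn single on the left and gain double-bond character on the right, while C11-C9 and C4-C3 are drawn double on the left and are arene ring bonds on the right. The one group changed from member to member stands on C11: phenoxy, joined through its oxygen, in the phenoxy member, and isobutyl, joined through its methylene carbon, in the isobutyl member. On both sides this group sits directly on C11, an atom of C5-C11 and C11-C9, and next to C5, the carbon of the broken H5-C5 bond. C6 is two ring bonds away from C11.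

Lower means further towards the negative; at 1.0 kcal/mol or less apart, two reaction energies are too close to call; either member's reaction energy is a difference between the separate, relaxed molecules of the two sides: right-hand side less left-hand side; the structures of reactants and products were optimised once, at B3LYP-D3(BJ)/def2-SVP, and both levels use them; gas phase and electronic energy are common to the four reaction energies. The phenoxy member has a reaction energy of 0.3 kcal/mol at B3LYP-D3(BJ)/def2-SVP, the isobutyl member one of -1.8 kcal/mol; the two differ by 2.1 kcal/mol, with the isobutyl member the lower. The phenoxy member's reaction energy at B3LYP-D3(BJ)/def2-TZVP amounts to -1.4 kcal/mol, the isobutyl member's to -3.7 kcal/mol; the difference comes to 2.3 kcal/mol, and the lower value belongs to the isobutyl member. The difference, the isobutyl member's reaction energy less the phenoxy member's, is itself a reaction energy: that of a formal exchange, the isobutyl member's reaction run forwards and the phenoxy member's run backwards. As the level changes, the phenoxy member's reaction energy shifts by -1.7 kcal/mol, the isobutyl member's by -1.9 kcal/mol; with its sign, the difference is -2.1 kcal/mol before and -2.3 kcal/mol after the change, 0.2 kcal/mol apart. For this class the count runs over 107 pairs, which draw on 71 reactions: the median shift of a reaction energy is 1.8 kcal/mol in size, the median change of a difference 0.2 kcal/mol; eight in ten differences change by 0.5 kcal/mol or less; 39 pairs can be ranked at B3LYP-D3(BJ)/def2-SVP, and at B3LYP-D3(BJ)/def2-TZVP the ranking is unchanged in 37, reversed in none and lost, as too close, in 2; that count includes this pair. If the pair is a new one of this class, take the difference at B3LYP-D3(BJ)/def2-TZVP to be its value at B3LYP-D3(BJ)/def2-SVP: within 0.5 kcal/mol of that value eight times out of ten; the lower member stays the lower in 37 of 39 pairs that can be ranked; one reaction energy alone shifts by 1.8 kcal/mol in the median, at least double the 0.2 kcal/mol of a difference; what is measured is the change of level, not the error of either level. For this pair the rule is off by 0.2 kcal/mol, a miss within the 0.5 kcal/mol that covers eight pairs in ten; at B3LYP-D3(BJ)/def2-SVP as at B3LYP-D3(BJ)/def2-TZVP, the lower reaction energy belongs to the isobutyl member.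

How often such an estimate holds was counted on some computed cases of the class; for further cases it may hold less often.

The reaction energies are better taken from ωB97M-V/def2-TZVP, which on the same geometries gives +3.2 kcal/mol for the phenoxy member and +0.8 kcal/mol for the isobutyl member. In electronic energy the step for the phenoxy member is therefore uphill, not downhill.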